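`c1ccc([C:9]#[N+:6][S-:1])cc1.CO[CH:4]=[CH2:7]>>CO[C@H:4]1[C:9](c2ccccc2)=[N:6][S:1][CH2:7]1`

`[CH:9]#[N+:6][S-:1].CO[CH:4]=[CH2:7]>>CO[C@@H:4]1[CH:9]=[N:6][S:1][CH2:7]1`

One class holds both reactions shown: taken from left to right as drawn, either one is a 1,3-dipolar cycloaddition of a nitrile sulfide to an alkene.

Both reactions use the same alkene, methyl vinyl ether, with its methoxy group on C4 and a plain methylene end at C7. On the left-hand side of each reaction stand two separate molecules: that alkene and a nitrile sulfide, an open chain of C9, N6 and S1 with a formal plus charge on N6 and a formal minus charge on S1. On the right-hand side of each stands a single molecule with no formal charges. It is a five-membered ring of three carbons, one nitrogen and one sulfur. Two bonds are new on the right-hand side, C9-C4 and S1-C7, and they tie both ends of the chain to the alkene carbons. The C4-C7 double bond drops to a single bond. The triple bond C9-N6 is drawn as a double bond in the ring. The one group that changes sits on C9: the phenyl member has a phenyl group there, the hydrogen member a hydrogen atom. On the left-hand side, C9 is the carbon end of the nitrile sulfide; on the right-hand side, it is the ring carbon joined to C4 and double-bonded to N6. On either side, then, the group stands directly on an atom whose bonds change.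

Two reaction energies within 1.0 kcal/mol of each other are too close to call; otherwise the more negative one is named as the lower; structures are not part of the comparison: reactants and products are those optimised at B3LYP-D3(BJ)/def2-SVP for both levels; either member's reaction energy is a difference between the separate, relaxed molecules of the two sides: right-hand side less left-hand side; gas phase and electronic energy are common to the four reaction energies.

The phenyl member has a reaction energy of -30.0 kcal/mol at B3LYP/def2-SVP, the hydrogen member one of -34.0 kcal/mol: the hydrogen member is lower in reaction energy by 4.0 kcal/mol.

The phenyl member's reaction energy at B3LYP-D3(BJ)/def2-SVP amounts to -39.5 kcal/mol, the hydrogen member's to -40.5 kcal/mol; neither is named as the lower, since 1.0 kcal/mol is too close to call.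

The difference, the hydrogen member's reaction energy less the phenyl member's, is itself a reaction energy: that of a formal exchange, the hydrogen member's reaction run forwards and the phenyl member's run backwards.

The phenyl member's reaction energy shifts by -9.5 kcal/mol between B3LYP/def2-SVP and B3LYP-D3(BJ)/def2-SVP; the hydrogen member's shifts by -6.5 kcal/mol; the difference reads -4.0 kcal/mol at B3LYP/def2-SVP and -1.0 kcal/mol at B3LYP-D3(BJ)/def2-SVP and so changes by 3.0 kcal/mol.

In this class, where 1,131 pairs of 621 reactions are counted, the median shift of a reaction energy is 10.1 kcal/mol in size, the median change of a difference 0.9 kcal/mol; eight in ten differences change by 1.9 kcal/mol or less; for the 879 pairs that can be ranked at B3LYP/def2-SVP, the ranking at B3LYP-D3(BJ)/def2-SVP is the same in 792, reversed in 6 and too close to call in 81; this pair was itself counted.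

In the case of one more pair from this class, the difference at B3LYP/def2-SVP is kept as the estimate at B3LYP-D3(BJ)/def2-SVP, with 1.9 kcal/mol either way covering eight cases out of ten; in 792 of the 879 ranked pairs the lower member stays the same; single reaction energies are shifted at least twice as much, 10.1 kcal/mol against 0.9 kcal/mol in the median; agreement between the two settings is counted; the accuracy of either level is a separate matter.

The rule, applied to this pair, misses by 3.0 kcal/mol, outside the 1.9 kcal/mol allowed; the hydrogen member lies lower at B3LYP/def2-SVP, while at B3LYP-D3(BJ)/def2-SVP no lower member can be named.

How often such an estimate holds was counted on some computed cases of the class; for further cases it may hold less often.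

The reaction energies are better taken from ωB97M-V/def2-TZVP, which on the same geometries gives -47.2 kcal/mol for the phenyl member and -48.0 kcal/mol for the hydrogen member.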